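I start at the reactant end, with every bond still as drawn. One molecule is `CC(=O)[C:3]#[N+:5][O-:8]`. I read it atom by atom. C3 carries an acetyl group and is triply bonded to N5. N5 bears a formal positive charge. O8 sits on N5 and bears the formal negative charge. The other molecule is `CC(=O)[C:2](C)=[CH2:1]`. C1 is a methylene end. C2 is doubly bonded to it and carries a methyl group and an acetyl group.

Now the product, `CC(=O)[C:3]1=[N:5][O:8][C@:2](C)(C(C)=O)[CH2:1]1`. It holds a ring of five atoms: C3, N5, O8, C2 and C1. I list what the drawing demands. C3-C1 forms. O8-C2 forms. C3-N5 drops to a double bond. C1-C2 drops to a single bond. The formal charges on N5 and O8 are gone in the product. C2 ends up with four different neighbours.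

That leaves my questions. How high is the barrier? Where on the path does the transition state lie? Do the two new bonds change together or one after the other?

I need conventions to go on. For the energies: energies are given in electronic energy at B3LYP-D3(BJ)/def2-SVP in the gas phase, unless something else is named, and a barrier is counted from the complex of the two partners. For the bonds: the bond orders are of Wiberg's kind, in the IAO basis.

I walk the path from the reactant side. I look at the two gaps that have to close, from C3 to C1 and from O8 to C2. In the calculation, at 1% of the stretch of the path in which the bonds change the electronic energy at B3LYP-D3(BJ)/def2-SVP in the gas phase is 8.7 kcal/mol above the complex of the two partners, with C3-C1 at 2.56 Å (bond order 0.07), O8-C2 at 2.71 Å (0.04).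

Next I look for the top of the profile. According to the computed path, the transition state comes at 28% of the stretch of the path in which the bonds change. The reacting atoms form a ring of five atoms there. The climb to that point comes out as a barrier of 13.3 kcal/mol in electronic energy above the complex of the two partners at B3LYP-D3(BJ)/def2-SVP in the gas phase. On the same geometries, the second method yields a barrier of 17.0 kcal/mol in electronic energy above the complex of the two partners at ωB97M-V/def2-TZVP//B3LYP-D3(BJ)/def2-SVP in the gas phase.

I move on, past the top, toward the product side. I keep my eyes on the same two contacts and on the energy. Over there, at 77% of the stretch of the path in which the bonds change the electronic energy at B3LYP-D3(BJ)/def2-SVP in the gas phase is 13.5 kcal/mol below the complex of the two partners, with C3-C1 at 1.58 Å (bond order 0.93), O8-C2 at 1.96 Å (0.58).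

One question is still open, the one about sequence. How do the two new bonds share the path between them? The bond orders along the whole stretch settle it: along the path C3-C1 changes before O8-C2.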